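`[H]/[N:5]=[C:3](O)/[CH:7]=[CH:9]/N.C=[CH2:1]`

The ring in which the bonds of this step change holds six reacting atoms at the saddle point, C1, H1, N5, C3, C7 and C9 in that sequence, and two molecules supply them: `[H]/[N:5]=[C:3](O)/[CH:7]=[CH:9]/N.C=[CH2:1]>>C=[CH:1][CH:9](N)/[CH:7]=[C:3](/O)[NH2:5]`. A carbon-carbon bond forms, a hydrogen-nitrogen bond forms, a carbon-hydrogen bond breaks, a carbon-carbon single bond becomes a double bond, a carbon-carbon double bond becomes a single bond and a carbon-nitrogen double bond becomes a single bond: this step and the other members of its class, steps that start from two molecules, taken from a public data set and computed anew, share this pattern of bonds. Of a structure only the changing bonds, and which of them have an atom in common, decide on membership; 9 non-hydrogen atoms is the largest member's size. One molecule is an open chain of four non-hydrogen atoms running N5, C3, C7, C9. N5 carries one hydrogen and is double-bonded to C3. C3 bears a hydroxyl group and is singly bonded to C7. C7 and C9 each carry one hydrogen and share a carbon-carbon double bond, and C9 bears an amino group at the end of the chain. The other molecule is ethene: C1 bears two hydrogens, H1 among them, and is double-bonded to a methylene carbon that carries no label. C9-C1 forms and joins the two molecules. C1-H1 breaks and N5-H1 forms. C3-N5 drops to a single bond, C3-C7 rises to a double bond, and C9-C7 drops to a single bond. In the product, C9 bears the amino group, one hydrogen and the new vinyl group attached through C1, while C3 bears the hydroxyl group and N5, now an amino group whose two hydrogens include H1. In this class two molecules meet at the saddle point; its barriers here are measured from the separated molecules, at B3LYP-D3(BJ)/def2-SVP, gas phase, on that level's own geometries and harmonic frequencies. No vibration is ever at rest; what all of them keep at absolute zero is the zero-point energy, and its change enters the barrier. For this step the calculation gives 35.5 kcal/mol in electronic energy and 34.5 kcal/mol with zero-point energy: its correction is -1.0 kcal/mol. Over 48 counted steps of the class: a median correction of -1.2 kcal/mol, -2.0 kcal/mol to -0.3 kcal/mol for four in five; this step's correction lies inside that range. The rule to carry over: electronic barrier less 1.2 kcal/mol gives the barrier with zero-point energy, within 0.9 kcal/mol for at least four in five counted steps. On this step the rule predicts 34.3 kcal/mol, the calculation finds 34.5 kcal/mol, 0.2 kcal/mol away, inside the margin. B3LYP-D3(BJ)/def2-SVP puts this step's electronic barrier too low: on the same geometries ωB97M-V/def2-TZVP gives 42.6 kcal/mol.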